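`C=C[CH2:4][NH:7][C:5](C)(C)[CH3:3]`

A vinyl group and the nitrogen N7 sit on the methylene carbon C4. The same nitrogen sits on C5, the quaternary carbon of a tert-butyl group, and one of the three methyl groups on C5 is C3. N7 also bears one hydrogen, and one of the two hydrogens on C4 is named H4. The step is drawn as `C=C[CH2:4][NH:7][C:5](C)(C)[CH3:3]>>C=C/[CH:4]=[NH+:7]/[C-:5](C)C.[CH4:3]`. What is called its class here: steps of two public data sets, computed anew, whose bonds form, break and change in order between the same elements and in the same pattern as this one's.

What is the starting molecule? It is a secondary amine, `C=CCNC(C)(C)C`: one neutral molecule with an allyl group and a tert-butyl group on its nitrogen. It has no ring, and its one double bond lies in the vinyl group.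

Which bonds break? Two do. C5-C3 breaks, and the methyl group C3 leaves the quaternary carbon. C4-H4 breaks, and H4 leaves the methylene carbon.

Which bond forms? One does: C3-H4 forms, between that methyl carbon and that hydrogen. In the reactant, C3 and C4 are linked through C5 and N7, and H4 passes between these two ends of the chain in this one step.

What comes out? Two molecules come out of one. The smaller is methane, `[CH4:3]`, whose carbon is C3. The other is `C=C/[CH:4]=[NH+:7]/[C-:5](C)C`. In it, C4 now bears one hydrogen and a double bond to the nitrogen. N7 keeps its hydrogen and now carries a formal positive charge. C5 now bears two methyl groups and a formal negative charge. The vinyl group on C4 is drawn alike on both sides of the arrow.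

Barriers from the minimum at the reactant end of the path, in electronic energy, in the gas phase, on geometries optimised at B3LYP-D3(BJ)/def2-SVP. +0.7 kcal/mol: by so much this step's barrier moves from M06-2X/def2-TZVP, 78.4 kcal/mol, to ωB97M-V/def2-TZVP, 79.1 kcal/mol. Among the 79 steps of its class computed alike the median move is +0.4 kcal/mol; between -0.1 kcal/mol and +0.8 kcal/mol lie eight of ten: this step lies inside that span. A small median move, +0.4 kcal/mol: what counts on a next step of this class computed alike is the allowance, 0.5 kcal/mol around the barrier at M06-2X/def2-TZVP with the median added: it held in eight of ten or more of these steps. For this step too the sum came within the allowance: 78.8 kcal/mol, 0.3 kcal/mol from its barrier at ωB97M-V/def2-TZVP; without the median added the miss is 0.7 kcal/mol; this step is itself among the 79 steps counted.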